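Of the bonds in `C=C/[CH:1]=[N+:6](/C)[O-:8].COC[C:7]#[CH:4]>>C=C[C@@H:1]1[N:6](C)[O:8][CH:4]=[C:7]1COC`, none is drawn as broken outright, and two have to be made, C1-C7 and O8-C4. As drawn, from left to right, this step is a 1,3-dipolar cycloaddition of a nitrone to an alkyne.

The nitrone supplies the chain of atoms C1, N6 and O8. C1 bears one hydrogen and a vinyl group, and a double bond joins it to N6. N6 bears a methyl group and O8, and carries a formal positive charge. O8 is bonded to N6 alone and carries a formal negative charge. The alkyne supplies the two carbons of its triple bond, C7 and C4. C4 is the terminal carbon and bears one hydrogen. C7 bears a methoxymethyl group, attached through its methylene end, and the ether oxygen of that group carries a methyl group.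

The new bond C1-C7 joins the carbon end of the nitrone to the substituted alkyne carbon. The new bond O8-C4 joins the oxygen end of the nitrone to the terminal alkyne carbon. C1-N6 drops to a single bond, and C7-C4 drops from a triple to a double bond. The vinyl group, the methyl group on N6 and the methoxymethyl group are attached at the same atoms on both sides of the drawn reaction, and their own bonds stay as they are.

The product contains a new ring of five atoms, made up of C1, N6, O8, C4 and C7, with a double bond between C7 and C4 and with formal charges absent. C1 now bears four different groups and is a stereocentre, drawn with one configuration.

Counted from the separated molecules: electronic energies, gas phase, geometries from B3LYP-D3(BJ)/def2-SVP throughout. This step's barrier is 15.1 kcal/mol at M06-2X/def2-TZVP and 13.5 kcal/mol at ωB97M-V/def2-TZVP: it moves by -1.6 kcal/mol. The 194 steps of its class computed alike show -1.2 kcal/mol in the median for that change, eight of ten between -1.9 kcal/mol and -0.8 kcal/mol: this step lies inside that span. What to allow for on a next step of this class computed alike: 0.7 kcal/mol around the barrier at M06-2X/def2-TZVP with the class's median added, as in eight of ten or more of these steps. On this step itself 15.1 kcal/mol with the median added gives 13.9 kcal/mol, 0.4 kcal/mol from the 13.5 kcal/mol at ωB97M-V/def2-TZVP: within that allowance.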